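Begin with the ring of atoms in which the bonds change, and find it in the reaction as drawn: `c1ccc(O[C@@H:7]([C:3]#[CH:4])[O:2][CH:8]=[CH2:5])cc1>>c1ccc(O[CH:7]=[C:3]=[CH:4][CH2:5][CH:8]=[O:2])cc1`. The step drawn here, read from left to right, is a propargyl Claisen-type [3,3]-sigmatropic rearrangement to an allene. At the saddle point the reacting atoms form a ring of six atoms, and you can walk round it by the labels: C7, C3, C4, C5, C8, O2, and back to C7.

What is the molecule on the left? Its centre is C7, a stereocentre as drawn, which bears one hydrogen, a phenoxy group, the alkyne carbon C3 and the oxygen O2. The alkyne runs from C3 to C4, and C4 is its terminal carbon. O2 joins C7 to a vinyl group: C8 bears O2 and one hydrogen, and C5 is the methylene end of the double bond C5-C8.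

And the molecule on the right? It is an open chain, with an aldehyde at one end and the phenoxy group at the other. C8 is now the aldehyde carbon and O2 its carbonyl oxygen. C5 is a methylene group between C8 and the allene. The allene runs through C4, C3 and C7, and C7 still bears the phenoxy group and its hydrogen.

Which bonds change, then? You can read that off by comparing the two sides. C5-C4 forms, and it joins the methylene end of the vinyl group to the terminal alkyne carbon. O2-C7 breaks, and it parts the vinyl oxygen from the stereocentre. The other four bonds of the ring change their order. C8-O2 rises to a double bond. C7-C3 rises to a double bond. C5-C8 drops to a single bond. C3-C4 is a triple bond on the left and a double bond on the right.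

What does the step carry at its reacting atoms? The one substituent on the ring is the phenoxy group on C7, the carbon of the breaking bond. C3 has no hydrogen in the reactant. C4 and C8 each bear one hydrogen, and C5 bears two.

At B3LYP-D3(BJ)/def2-SVP in the gas phase: electronic energies, counted from the minimum at the reactant end of the path; a bond's progress is the share made of its change in Wiberg bond order between the path's two ends. The step has a barrier of 26.6 kcal/mol and a reaction energy of -19.0 kcal/mol. The saddle point has C5-C4 at 2.35 Å (bond order 0.26) and O2-C7 at 1.89 Å (bond order 0.42). There the two forming and breaking bonds have come 41% of their way on the mean; in its class, 120 steps computed alike, the median is 38% and eight of ten lie between 32% and 41%: this step lies at the upper edge of that span, within a point of its end. Of these steps the half with a reaction energy of -24.9 kcal/mol or under has its saddle points at a median of 37%, the other half at 40%: in this class the bonds have come less far at the saddle points of the more downhill steps; this step is of the less downhill half. Beside two other classes computed alike, from the most downhill on, each with its median reaction energy and the median of how far the bonds have come at its saddle points: a loss of carbon dioxide from a dioxazolone to an isocyanate (the Lossen type), 65 steps: -46.0 kcal/mol, 45%; this step's class, 120 steps: -24.9 kcal/mol, 38%; a loss of dihydrogen from a cyclohexa-1,4-diene to an arene, 45 steps: -3.4 kcal/mol, 47%. In this step's class the bonds have come within 6 points of the class's median in eight of ten or more of the steps: so much to allow for on a next step of the class; less far the more downhill that next step is.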